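The first thought on seeing `C[C:7](O)(C1[O:4][C:6]1(C)C)[CH3:1]>>C[C:7]1(O)C([C:6](C)(C)[CH3:1])[O:4]1` goes to the three-membered ring with its oxygen. In the reactant that ring holds O4, C6 with its two methyl groups, and a ring carbon with a single hydrogen. That ring carbon also carries C7, a tertiary alcohol carbon with a hydroxyl group, one plain methyl group and the methyl carbon C1. C6 and C7 are each bonded to that same ring carbon, and it keeps both of those bonds. Count the groups in the product and the change is clear: the ring now bears a tert-butyl group, and one ring carbon holds both oxygen atoms. C6-C1 and C7-O4 form; C7-C1 and C6-O4 break.

The forecaster pictured O4 and C1 trading places between C6 and C7 in a single move. It reasoned that C6 with its two methyl groups would carry cationic character comfortably as its bond to O4 stretched, and that the hydroxyl group would help C7 as C1 left. The forecaster judged that a neutral molecule with no acid around would still pay dearly for breaking a carbon-oxygen bond and a carbon-carbon bond at once. The forecaster reasoned that a nearly symmetric exchange should put the transition state near the middle of the path. It expected C6-O4 and C7-O4 both to be stretched there, with C7-O4 the longer of the two. The forecaster reasoned that the product epoxide would be somewhat less stable than the reactant, and, mistakenly, that this should leave the forming bond a little longer; by Hammond's postulate a less stable product points to a later transition state and a shorter forming bond.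

Now the computed structures. At the transition state the reacting atoms form a ring of four atoms: C6, C1, C7 and O4. Take the breaking carbon-oxygen bond. The calculation has a C6-O4 distance of 1.44 Å at the reactant end of the path and a C6-O4 distance of 2.38 Å at the transition state. The forecast of 2.00 Å for C6-O4 came out 0.38 Å too short. Then the forming one. The optimised structures give a C7-O4 distance of 1.42 Å at the product end of the path and a C7-O4 distance of 2.42 Å at the transition state. The forecast of 2.10 Å for C7-O4 came out 0.32 Å too short. The saddle point also shows a C7-C1 distance of 1.97 Å and a C6-C1 distance of 2.08 Å.

Bond orders are Wiberg bond orders in the IAO basis and charges are IAO charges, at B3LYP-D3(BJ)/def2-SVP. The bond order of C7-C1 at the transition state, 0.52, is larger than that of C6-O4, 0.21, and the bond order of C6-C1 at the transition state, 0.45, is larger than that of C7-O4, 0.16. Look at the two bonds to oxygen. C6-O4 has covered 79% of the way to its product bond order at the transition state, and C7-O4 has covered 15% of the way to its product bond order. Now the carbon pair. C6-C1 has covered 45% of the way to its product bond order, and C7-C1 has covered 47% of the way to its product bond order. Over all four, the four forming and breaking bonds have made 47% of their change in bond order on average. The blind forecast that the transition state would be central holds: this is a central transition state. Seen along the whole route, the path has a single stage, and along the path C6-O4 changes before C7-O4.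

That leaves the height of the climb. Barriers are counted from the minimum at the reactant end of the path; unless something else is named they are given in electronic energy, in the gas phase, at ωB97M-V/def2-TZVP//B3LYP-D3(BJ)/def2-SVP. The calculation arrives at a barrier in electronic energy above the minimum at the reactant end of the path at ωB97M-V/def2-TZVP//B3LYP-D3(BJ)/def2-SVP in the gas phase that comes to 93.1 kcal/mol. The blind forecast of 50.0 kcal/mol for the barrier in electronic energy above the minimum at the reactant end of the path at ωB97M-V/def2-TZVP//B3LYP-D3(BJ)/def2-SVP in the gas phase came out 43.1 kcal/mol too low.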